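At the reactant end of the path two separate molecules lie side by side in a complex, with every bond still as drawn. One is the nitrile oxide `Clc1ccccc1[C:3]#[N+:1][O-:6]`, in which C3 carries the chlorophenyl ring and is triply bonded to N1, and N1 in turn holds the formally negative O6. The other is the alkyne `COC(=O)[C:4]#[C:2]C(F)(F)F`, whose triple bond joins C4, the carbon bearing the methyl ester group, to C2, the carbon bearing the trifluoromethyl group. The product is `COC(=O)[c:4]1[o:6][n:1][c:3](-c2ccccc2Cl)[c:2]1C(F)(F)F`, a ring of five members in which O6, N1, C3, C2 and C4 follow one another.

Reading the two drawings against each other gives the list of changes. C3-C2 forms, and O6-C4 forms. These two new bonds place the trifluoromethyl group next to the aryl-bearing carbon and the ester group next to the ring oxygen. The bonds N1-O6, C3-N1 and C2-C4 stay in place but give up bond order in the calculation. At the transition state the reacting atoms form a ring of five atoms.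

Several things remain open once the drawings have been read. How high does the energy stand on the way? Where in the course of the bond changes does the transition state lie? How long are the two new bonds at a point near the top, and how long are they near the product end? Does the path pass through one stage or through several?

Two conventions are needed for the answers. On the bonding side, bond orders are Wiberg bond orders in the IAO basis and charges are IAO charges. On the energy side, what follows is electronic energy at B3LYP-D3(BJ)/def2-SVP in the gas phase wherever nothing else is named, with each barrier counted from the complex of the two partners.

The place to look is the pair of gaps between the partners, from C3 to C2 and from O6 to C4. 25% into the stretch of the path in which the bonds change, the electronic energy at B3LYP-D3(BJ)/def2-SVP in the gas phase stands at 17.2 kcal/mol above the complex of the two partners; C3-C2 is 2.26 Å long (bond order 0.22), O6-C4 is 2.32 Å long (0.17).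

Where does the saddle point stand relative to the whole course of the bond changes? In the calculation, the transition state lies at 28% of the stretch of the path in which the bonds change, and judged by how far the bond changes have come, the transition state is early. The top of the path corresponds to a 17.3 kcal/mol barrier in electronic energy above the complex of the two partners at B3LYP-D3(BJ)/def2-SVP in the gas phase. A single-point energy on the same geometries yields a 17.5 kcal/mol barrier in electronic energy above the complex of the two partners at ωB97M-V/def2-TZVP//B3LYP-D3(BJ)/def2-SVP in the gas phase.

The next question concerns the shape of the path beyond the top. Here along the path the bonds change in one stage. For each new bond the calculation also marks a midpoint of its own: C3-C2 reaches half of its change at 50% of the stretch of the path in which the bonds change, and O6-C4 reaches half of its change at 60% of that stretch.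

What remains is to look at the same two contacts again near the product end, where the five atoms are closing into the ring of the product, and to note the energy that goes with them. 75% into the stretch of the path in which the bonds change, the electronic energy at B3LYP-D3(BJ)/def2-SVP in the gas phase stands at 18.0 kcal/mol below the complex of the two partners; C3-C2 is 1.62 Å long (bond order 0.98), O6-C4 is 1.78 Å long (0.78).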